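The 3-chlorophenyl member is `CC(C)/[CH:5]=[S+:7]/[O-:6].Clc1cccc([CH:9]=[CH2:3])c1>>CC(C)[C@H:5]1[S:7][O:6][C@H:9](c2cccc(Cl)c2)[CH2:3]1` and the cyclobutyl member is `CC(C)/[CH:5]=[S+:7]/[O-:6].C1CC([CH:9]=[CH2:3])C1>>CC(C)[C@@H:5]1[S:7][O:6][C@@H:9](C2CCC2)[CH2:3]1`. The two reactions drawn here belong to one class: read from left to right, each is a 1,3-dipolar cycloaddition of a sulfine (a thiocarbonyl oxide) to an alkene.

The single change between the two structures is the group on C9: a 3-chlorophenyl group in the 3-chlorophenyl member, a cyclobutyl group in the cyclobutyl member. In the 3-chlorophenyl member, C9 is joined directly to a carbon of a benzene ring, and a chlorine stands on that ring meta to the point of attachment. In the cyclobutyl member, C9 is joined directly to one carbon of a saturated ring of four carbons. The rest of the drawing is common to both members. In the sulfine, C5 bears one hydrogen and an isopropyl group and is doubly bonded to S7, and S7 carries O6, with a formal positive charge on S7 and a formal negative charge on O6. In the alkene, C9 bears one hydrogen and the varied group, and C3 is a terminal methylene end. Two bonds form, C5-C3 and O6-C9. C5-S7 drops to a single bond, and C3-C9 drops to a single bond. The varied group sits directly on C9, an atom that gains a bond. Each product is a neutral, saturated five-membered ring running through C5, S7, O6, C9 and C3, with the isopropyl group on C5 and the varied group on C9; sulfur and oxygen stand next to each other in the ring, and C5 and C9 are stereocentres with the configuration as drawn.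

The level and the medium stay the same throughout: B3LYP-D3(BJ)/def2-SVP, in the gas phase; one set of geometries, from B3LYP-D3(BJ)/def2-SVP, serves both kinds of energy, and the harmonic frequencies come from there too; either member's barrier starts from the separated molecules; gaps of 1.0 kcal/mol or less are left uncalled; a zero-point-corrected energy holds the electronic energy and the zero-point energy of the harmonic vibrations. The members are compared by their exo transition states, and the endo ones are left out. For the 3-chlorophenyl member the barrier in electronic energy is 5.9 kcal/mol, for the cyclobutyl member it is 7.3 kcal/mol, a gap of 1.4 kcal/mol with the 3-chlorophenyl member as the lower. The 3-chlorophenyl member comes to a barrier of 7.3 kcal/mol in the zero-point-corrected energy, the cyclobutyl member to one of 8.6 kcal/mol, a gap of 1.3 kcal/mol with the 3-chlorophenyl member as the lower. With the change of the kind of energy the 3-chlorophenyl member's barrier moves by +1.4 kcal/mol and the cyclobutyl member's by +1.3 kcal/mol; taken as the cyclobutyl member's barrier less the 3-chlorophenyl member's, the gap is +1.4 kcal/mol in electronic energy and +1.3 kcal/mol in the zero-point-corrected energy, a move of 0.1 kcal/mol. With 436 pairs of 356 reactions of this class counted, the sizes of the moves have these medians: 1.5 kcal/mol for a barrier, 0.1 kcal/mol for a gap; for eight of ten gaps the move is 0.3 kcal/mol or less; 297 of the pairs have a gap that is called in electronic energy: in the zero-point-corrected energy the order is kept in 288 of these, turned round in none and too close to call in 9; this pair is among those counted. For a further pair of this class, the gap in electronic energy stands for the gap in the zero-point-corrected energy, give or take 0.3 kcal/mol in eight cases of ten; a single barrier is another matter: its median move, 1.5 kcal/mol, is at least twice the gap's, 0.1 kcal/mol; how true the harmonic treatment is lies outside these numbers. This pair's gap moves by 0.1 kcal/mol, within the allowance of 0.3 kcal/mol; the pair's order holds: the 3-chlorophenyl member has the lower barrier in electronic energy and in the zero-point-corrected energy.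

How often such an estimate holds was counted on some computed cases of the class; for further cases it may hold less often.

Oxidised sulfur needs a larger basis than def2-SVP. Outside that comparison, on the same geometries, the more reliable ωB97M-V/def2-TZVP gives electronic barriers of 17.5 kcal/mol for the 3-chlorophenyl member and 18.2 kcal/mol for the cyclobutyl member.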